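`C[C:3]1=[C:7](C2CC2)[C@@H:1]2CC[C@H:5]1[C:8]2=[O:9]`

A: A methyl group sits on C3 and a cyclopropyl group on C7, and a double bond joins C3 and C7. C1 and C5 are bridgehead carbons, each with one hydrogen. C1 is bonded to C7, C5 is bonded to C3, and the carbonyl carbon C8 bridges C1 and C5. The reaction is `C[C:3]1=[C:7](C2CC2)[C@@H:1]2CC[C@H:5]1[C:8]2=[O:9]>>C[C:3]1=[CH:5]CC[CH:1]=[C:7]1C1CC1.[C-:8]#[O+:9]`.

B: Which bonds have to change?

A: C1-C8 breaks and C5-C8 breaks. C1-C7 rises to a double bond, C3-C5 rises to a double bond, C8-O9 rises to a triple bond, and C7-C3 drops to a single bond. C8 and O9 leave as carbon monoxide.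

A: The step drawn here, read from left to right, is a cheletropic loss of carbon monoxide from a cyclic ketone to a diene.

B: Where was the geometry found, how high is the saddle point there, and how far does that number differ from level to level?

A: The saddle point and the minima on both sides were optimised at B3LYP-D3(BJ)/def2-SVP, and each other level is a single point on those geometries. The level is B3LYP-D3(BJ)/def2-SVP in the gas phase and the energies are given in electronic energy, unless something else is named; a barrier is counted from the reactant at its lowest located minimum. The calculation arrives at a barrier in electronic energy above the reactant at its lowest located minimum at B3LYP-D3(BJ)/def2-SVP in the gas phase that comes to 37.0 kcal/mol. For the two sides of the step it has a reaction energy in electronic energy between the separate, relaxed molecules of the two sides at B3LYP-D3(BJ)/def2-SVP in the gas phase that comes to 13.6 kcal/mol.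

B: What does B3LYP-D3(BJ)/6-31G(d) give?

A: Here the step has a barrier in electronic energy above the reactant at its lowest located minimum at B3LYP-D3(BJ)/6-31G(d)//B3LYP-D3(BJ)/def2-SVP in the gas phase that comes to 35.9 kcal/mol. Set against B3LYP-D3(BJ)/def2-SVP, B3LYP-D3(BJ)/6-31G(d)//B3LYP-D3(BJ)/def2-SVP lowers the barrier, counted from the reactant at its lowest located minimum, by 1.1 kcal/mol, both in electronic energy in the gas phase. The two sides are separated by a reaction energy in electronic energy between the separate, relaxed molecules of the two sides at B3LYP-D3(BJ)/6-31G(d)//B3LYP-D3(BJ)/def2-SVP in the gas phase that comes to 13.8 kcal/mol.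

B: And with the other basis set, B3LYP-D3(BJ)/def2-TZVP?

A: This single point yields a barrier in electronic energy above the reactant at its lowest located minimum at B3LYP-D3(BJ)/def2-TZVP//B3LYP-D3(BJ)/def2-SVP in the gas phase that comes to 34.8 kcal/mol. Set against B3LYP-D3(BJ)/def2-SVP, B3LYP-D3(BJ)/def2-TZVP//B3LYP-D3(BJ)/def2-SVP lowers the barrier, counted from the reactant at its lowest located minimum, by 2.3 kcal/mol, both in electronic energy in the gas phase. For the two sides it yields a reaction energy in electronic energy between the separate, relaxed molecules of the two sides at B3LYP-D3(BJ)/def2-TZVP//B3LYP-D3(BJ)/def2-SVP in the gas phase that comes to 7.8 kcal/mol.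

B: Now another functional. What comes from M06-2X/6-31G(d)?

A: The step now has a barrier in electronic energy above the reactant at its lowest located minimum at M06-2X/6-31G(d)//B3LYP-D3(BJ)/def2-SVP in the gas phase that comes to 39.0 kcal/mol. Set against B3LYP-D3(BJ)/def2-SVP, M06-2X/6-31G(d)//B3LYP-D3(BJ)/def2-SVP raises the barrier, counted from the reactant at its lowest located minimum, by 2.0 kcal/mol, both in electronic energy in the gas phase. Its two sides stand at a reaction energy in electronic energy between the separate, relaxed molecules of the two sides at M06-2X/6-31G(d)//B3LYP-D3(BJ)/def2-SVP in the gas phase that comes to 12.3 kcal/mol.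

B: What about M06-2X/6-311+G(d,p)?

A: That single point has a barrier in electronic energy above the reactant at its lowest located minimum at M06-2X/6-311+G(d,p)//B3LYP-D3(BJ)/def2-SVP in the gas phase that comes to 38.3 kcal/mol. Set against B3LYP-D3(BJ)/def2-SVP, M06-2X/6-311+G(d,p)//B3LYP-D3(BJ)/def2-SVP raises the barrier, counted from the reactant at its lowest located minimum, by 1.3 kcal/mol, both in electronic energy in the gas phase. Next comes a reaction energy in electronic energy between the separate, relaxed molecules of the two sides at M06-2X/6-311+G(d,p)//B3LYP-D3(BJ)/def2-SVP in the gas phase that comes to 8.9 kcal/mol.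

B: One level remains. What does ωB97X-D/def2-SVP give?

A: The saddle point stands at a barrier in electronic energy above the reactant at its lowest located minimum at ωB97X-D/def2-SVP//B3LYP-D3(BJ)/def2-SVP in the gas phase that comes to 44.9 kcal/mol. Set against B3LYP-D3(BJ)/def2-SVP, ωB97X-D/def2-SVP//B3LYP-D3(BJ)/def2-SVP raises the barrier, counted from the reactant at its lowest located minimum, by 7.8 kcal/mol, both in electronic energy in the gas phase. For the two sides there is a reaction energy in electronic energy between the separate, relaxed molecules of the two sides at ωB97X-D/def2-SVP//B3LYP-D3(BJ)/def2-SVP in the gas phase that comes to 17.6 kcal/mol.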